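The chloro member: `Cl[c:6]1o[cH:4][cH:7][cH:3]1.O=C[C:2](Br)=[CH2:5]>>O=C[C@@:2]1(Br)[C@H:4]2O[C@:6](Cl)([CH:3]=[CH:7]2)[CH2:5]1`

The ethyl member: `CC[c:6]1o[cH:4][cH:7][cH:3]1.O=C[C:2](Br)=[CH2:5]>>CC[C@:6]12O[C@H:4]([CH:7]=[CH:3]1)[C@@:2](Br)(C=O)[CH2:5]2`

As drawn, from left to right, either reaction is a Diels-Alder reaction.

The single change between the two structures is the group on C6 of the furan: chlorine in the chloro member, an ethyl group in the ethyl member. C6 is one of the two ring carbons bonded to the ring oxygen; the other, C4, carries hydrogen. C3 and C7 complete the ring, with C3 bonded to C6 and C7 bonded to C4. The partner in both members is the same alkene, with C5 as its methylene end and C2 carrying bromine and a formyl group. Two bonds form, C6-C5 and C4-C2, and no bond is drawn as breaking. C6-C3, C7-C4 and C5-C2 each drop to a single bond, and C3-C7 rises to a double bond. The changed group stands directly on a reacting atom: C6 gains a bond to C5 and keeps its group. Each product is a bridged bicycle. Its six-membered carbon ring runs C6, C5, C2, C4, C7, C3, and the oxygen bridges C6 and C4. C2 now holds bromine and formyl on a ring carbon.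

Both members' barriers are counted from the separated molecules; all barriers here are electronic energies in the gas phase; which barrier is the lower is said only for gaps over 1.0 kcal/mol; the geometries come from B3LYP-D3(BJ)/def2-SVP for both levels.

For the chloro member the barrier at B3LYP-D3(BJ)/def2-SVP is 12.3 kcal/mol, for the ethyl member it is 11.1 kcal/mol; the gap is 1.2 kcal/mol, and the lower barrier is the ethyl member's.

The barriers at ωB97M-V/def2-TZVP are 17.7 kcal/mol for the chloro member and 16.1 kcal/mol for the ethyl member; the gap is 1.6 kcal/mol, and the lower barrier is the ethyl member's.

The barriers move by +5.4 kcal/mol for the chloro member and by +5.0 kcal/mol for the ethyl member between B3LYP-D3(BJ)/def2-SVP and ωB97M-V/def2-TZVP; the ethyl member's barrier less the chloro member's makes a gap of -1.2 kcal/mol before the change and of -1.6 kcal/mol after, a move of 0.4 kcal/mol.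

Across 3,504 counted pairs of 3,747 reactions in this class, by size, the median move is 6.8 kcal/mol for a barrier and 0.4 kcal/mol for a gap, and eight gaps of ten move by 0.8 kcal/mol or less; counted over the 2,050 pairs whose gap is called at B3LYP-D3(BJ)/def2-SVP: the same order at ωB97M-V/def2-TZVP in 1,708, the other order in 3, too close to call in 339; this pair is one of those counted.

With a further pair of the class in view, the gap at B3LYP-D3(BJ)/def2-SVP carries over to ωB97M-V/def2-TZVP as it is, within 0.8 kcal/mol in eight cases of ten; a barrier by itself moves by 6.8 kcal/mol in the median, at least twice as far as a gap (0.4 kcal/mol); the 0.8 kcal/mol comes from the spread of the gaps' moves and says nothing of the error of either level.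

This pair's own move of the gap, 0.4 kcal/mol, lies within the 0.8 kcal/mol that covers eight cases of ten; the order of the two holds, with the ethyl member the lower at B3LYP-D3(BJ)/def2-SVP as at ωB97M-V/def2-TZVP.

How often such an estimate holds was counted on some computed cases of the class; for further cases it may hold less often.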